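`C[C:7](C)=[S+:3][O-:5].O=C/[CH:6]=[CH:2]/C(F)(F)F>>C[C:7]1(C)[S:3][O:5][C@H:6](C=O)[C@H:2]1C(F)(F)F`

`C[C:7](C)=[S+:3][O-:5].CC/[CH:2]=[CH:6]/C=O>>CC[C@H:2]1[C:7](C)(C)[S:3][O:5][C@@H:6]1C=O`

The two reactions drawn here belong to one class: read from left to right, each is a 1,3-dipolar cycloaddition of a sulfine (a thiocarbonyl oxide) to an alkene.

The single change between the two structures is the group on C2: a trifluoromethyl group in the trifluoromethyl member, an ethyl group in the ethyl member. This group sits directly on a reacting atom, one that gains a new bond. The sulfine is the same molecule in each reaction: C7 carries two methyl groups and is double-bonded to S3, which has a formal positive charge and is bonded to O5, which has a formal negative charge. The alkene partner has a double bond between C2 and C6, with a formyl group on C6, drawn on the opposite side of that double bond from the group on C2. Two bonds form in each reaction: C7-C2 and O5-C6. No bond breaks as drawn. C2-C6 drops to a single bond, and C7-S3 drops to a single bond. The formyl group takes no part in the drawn bond changes. Each product is a saturated ring of five atoms with no formal charges, running C7, S3, O5, C6, C2 and back to C7. In that ring, C7 keeps both methyl groups and C6 the formyl group.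

A barrier means, for both members, the height above the separated molecules; electronic energy and the level B3LYP-D3(BJ)/def2-SVP apply to every barrier here; each structure is the one optimised in the gas phase, with the solvent model added by a single-point calculation; two barriers that lie 1.0 kcal/mol or less apart count as too close to call.

In the gas phase the calculation gives 6.9 kcal/mol for the trifluoromethyl member and 12.3 kcal/mol for the ethyl member; between the two lies a gap of 5.4 kcal/mol, the trifluoromethyl member being the lower.

The barriers in a conductor-like polarizable continuum model of toluene are 9.1 kcal/mol for the trifluoromethyl member and 14.3 kcal/mol for the ethyl member; the gap is 5.2 kcal/mol, and the lower barrier is the trifluoromethyl member's.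

With the change of medium the trifluoromethyl member's barrier moves by +2.2 kcal/mol and the ethyl member's by +2.0 kcal/mol; taken as the ethyl member's barrier less the trifluoromethyl member's, the gap is +5.4 kcal/mol in the gas phase and +5.2 kcal/mol in the conductor-like model of toluene, a move of 0.2 kcal/mol.

Taking the counted pairs of the class together, 436 pairs of 356 reactions, a barrier's move has a median size of 1.2 kcal/mol, a gap's move one of 0.3 kcal/mol, and eight of ten gaps move by no more than 0.6 kcal/mol; among the 297 pairs with a called gap in the gas phase the order is the same in the conductor-like model of toluene for 272, the other way round for none and too close to call for 25; this pair is one of those counted.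

With a further pair of the class in view, carry the gap over from the gas phase to the conductor-like model of toluene unchanged and allow 0.6 kcal/mol, which covers eight cases of ten; a single barrier is another matter: its median move, 1.2 kcal/mol, is at least twice the gap's, 0.3 kcal/mol; the 0.6 kcal/mol comes from the spread of the gaps' moves and says nothing of the error of the continuum model.

Worked on this pair: a move of 0.2 kcal/mol, within the allowance of 0.6 kcal/mol; and the order stands: the lower barrier is the trifluoromethyl member's in the gas phase and in the conductor-like model of toluene.

How often such an estimate holds was counted on some computed cases of the class; for further cases it may hold less often.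

A basis as small as def2-SVP describes oxidised sulfur poorly. B3LYP-D3(BJ)/def2-SVP puts the gas-phase barriers too low: on the same geometries ωB97M-V/def2-TZVP gives 19.7 kcal/mol for the trifluoromethyl member and 24.4 kcal/mol for the ethyl member.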